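`C[S@:7]([CH2:3][CH3:6])=[N:1]S(=O)(=O)c1ccccc1`

A methyl group, an ethyl group and a doubly bonded nitrogen N1 sit on the sulfur S7 in the reaction `C[S@:7]([CH2:3][CH3:6])=[N:1]S(=O)(=O)c1ccccc1>>[CH2:6]=[CH2:3].C[S:7][NH:1]S(=O)(=O)c1ccccc1`. The step drawn here, read from left to right, is a syn elimination of a sulfilimine over five centres, the nitrogen taking the beta hydrogen, giving an alkene and a sulfenamide. In the reactant `[CH3:6][CH2:3][S@@:7](C)=[N:1]S(=O)(=O)c1ccccc1`, N1 bears a benzenesulfonyl group and carries no hydrogen. The ethyl group is joined to S7 through its methylene carbon C3, which makes C6 its terminal methyl carbon, and H6 is one of the three hydrogens on C6. S7 is drawn as a stereocentre with a defined configuration. The product side holds two separate molecules. One is ethene `[CH2:6]=[CH2:3]`, made up of C3, C6 and the four hydrogens that remain on them. The other is the sulfenamide `C[S:7][NH:1]S(=O)(=O)c1ccccc1`, which contains S7 with its methyl group, N1 with its benzenesulfonyl group, and the former H6. One bond is new: H6-N1 forms, and N1 bears a hydrogen on this side. Two bonds are gone: H6-C6 breaks, and C3-S7 breaks. C6-C3 rises to a double bond. The sulfur-nitrogen bond, drawn double in the reactant, is drawn single in the sulfenamide, where S7 is a divalent sulfur and carries no stereocentre mark. Throughout this class one molecule becomes two; each reaction energy is the difference between the separate, relaxed molecules of the two sides: what the product side has, less what the reactant side has; everything here is at B3LYP-D3(BJ)/def2-SVP in the gas phase, the geometries and harmonic frequencies too; 298.15 K, every species an ideal gas at 1 atm. The correction of this step is -13.7 kcal/mol: its reaction energy is 0.3 kcal/mol in electronic energy and -13.4 kcal/mol in free energy. The entropy term alone comes to -11.5 kcal/mol: two molecules move and turn freely where one did, and what was vibration is now free motion; zero-point energy and thermal enthalpy make up the other -2.2 kcal/mol of the correction. Across all classes, over 8,144 computed steps in which one molecule becomes two (none larger than 24 non-hydrogen atoms), the middle one of the corrections is -15.1 kcal/mol; four in five stay between -17.1 kcal/mol and -13.3 kcal/mol; for a similar step of a class not counted here: take 15.1 kcal/mol off its electronic reaction energy; margin 2.0 kcal/mol. The margin is too narrow for some kinds of splitting, though, which take off about 18 kcal/mol. Set apart as this class, 39 counted steps show a median correction of -14.2 kcal/mol, with -15.4 kcal/mol to -13.5 kcal/mol for four in five; this step lies inside that range. The finer rule puts the reaction energy in free energy of a further step of the class at its electronic reaction energy less 14.2 kcal/mol, margin 1.2 kcal/mol, that range's farthest reach from its median; the margins told here describe the correction's spread, not the reaction energy's accuracy. Here the rule by the count of molecules yields -14.8 kcal/mol and the calculation -13.4 kcal/mol: a gap of 1.4 kcal/mol, inside that rule's margin of 2.0 kcal/mol. With the class's median instead, 0.3 kcal/mol less 14.2 kcal/mol makes -13.9 kcal/mol, 0.5 kcal/mol away from the computed -13.4 kcal/mol, inside the class's margin of 1.2 kcal/mol; of the two the class's rule lands nearer.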